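The forecaster could see the drawn structures, the bonds that change, the level and the medium, but it could see no number from the calculation. The reaction as drawn is `Fc1cccc([N:2]=[N+:5]=[N-:7])c1.CC(=O)[C:1](C)=[CH2:4]>>CC(=O)[C@@:1]1(C)[N:7]=[N:5][N:2](c2cccc(F)c2)[CH2:4]1`. The step drawn here, read from left to right, is a 1,3-dipolar cycloaddition of an azide to an alkene. Partner A is `[N-:7]=[N+:5]=[N:2]c1cccc(F)c1`, which bears N2, N5 and N7, and partner B is `[CH2:4]=[C:1](C)C(C)=O`, which bears C1 and C4.

Read the drawing from the alkene side. C1 carries a methyl group and an acetyl group, and C4 is the bare methylene end of the double bond C4-C1. On the azide, the three nitrogens form a chain: N2 carries the fluorophenyl ring, N5 is the middle nitrogen and N7 is the free end. Two bonds form, N2-C4 and N7-C1. N2-N5 drops to a single bond, and C4-C1 drops to a single bond. The product is a five-membered ring of C1, C4, N2, N5 and N7, with a double bond between N5 and N7.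

The forecaster reasoned that the acetyl group would pull electron density out of the alkene. It expected the methyl group to make C1 the harder end to reach and to leave C4 the open one. It thought that N2 would have the most available lone pair. The forecaster expected N2-C4 to be clearly shorter than N7-C1 at the transition state, because a bond to the substituted carbon should form with greater difficulty. It judged that the azide would not be strongly activated, and it expected the barrier to show that. The forecaster concluded that bond formation would be intermediate and that the transition state would be central.

Now the calculation. Energies are given in electronic energy at PBE0-D3(BJ)/def2-TZVP//B3LYP-D3(BJ)/def2-SVP in the gas phase and a barrier is counted from the separated molecules, unless something else is named. Along the route from the two molecules to the ring, the path has a single stage. The climb comes out as a barrier of 11.8 kcal/mol at B3LYP-D3(BJ)/def2-SVP in the gas phase, in electronic energy, above the separated molecules. The figure to keep in mind is a barrier of 15.2 kcal/mol at PBE0-D3(BJ)/def2-TZVP//B3LYP-D3(BJ)/def2-SVP in the gas phase, in electronic energy, above the separated molecules. The blind forecast of 22.0 kcal/mol for the barrier in electronic energy above the separated molecules at PBE0-D3(BJ)/def2-TZVP//B3LYP-D3(BJ)/def2-SVP in the gas phase proved 6.8 kcal/mol too high.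

The climb can be split into two costs and one payback. The 19.7 kcal/mol of electronic energy to distort partner A, the 7.8 kcal/mol of electronic energy to distort partner B and the electronic interaction energy of -15.7 kcal/mol between them add up to the barrier of 11.8 kcal/mol in electronic energy above the separated molecules at B3LYP-D3(BJ)/def2-SVP in the gas phase. Compare the two bending costs. The electronic distortion energy of partner B at B3LYP-D3(BJ)/def2-SVP in the gas phase, 7.8 kcal/mol, is smaller than that of partner A, 19.7 kcal/mol.

The frontier orbitals of the separate molecules come next. Partner A has the HOMO of partner A at -6.6 eV at B3LYP-D3(BJ)/def2-SVP and the LUMO of partner A at -1.3 eV at B3LYP-D3(BJ)/def2-SVP. For partner B the pair is the HOMO of partner B at -6.8 eV at B3LYP-D3(BJ)/def2-SVP and the LUMO of partner B at -1.5 eV at B3LYP-D3(BJ)/def2-SVP. The gap from the HOMO of partner A to the LUMO of partner B at B3LYP-D3(BJ)/def2-SVP, 5.0 eV, is smaller than the gap from the HOMO of partner B to the LUMO of partner A at B3LYP-D3(BJ)/def2-SVP, 5.5 eV. Once the ring has closed, the balance for the whole step is a -30.4 kcal/mol reaction energy at PBE0-D3(BJ)/def2-TZVP//B3LYP-D3(BJ)/def2-SVP in the gas phase, in electronic energy, between the separate, relaxed molecules of the two sides.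

Back to the saddle point and its two new bonds. For the bond from the aryl nitrogen, the optimised structure has N2-C4 measuring 2.09 Å at the transition state. The forecast of 2.12 Å for N2-C4 proved 0.03 Å too long, which counts as a hit. The other new bond comes in as N7-C1 measuring 2.24 Å. The forecast of 2.40 Å for N7-C1 proved 0.16 Å too long. In the finished ring the same two bonds appear as N2-C4 measuring 1.46 Å at the product end of the path and N7-C1 measuring 1.50 Å.

The last question is the look of the transition state. Charges are IAO charges and bond orders are Wiberg bond orders in the IAO basis, at B3LYP-D3(BJ)/def2-SVP. The forming pair shows N2-C4 with a bond order of 0.36 at the transition state and N7-C1 with a bond order of 0.29. The bonds already present in the partners stand at N2-N5 with a bond order of 1.39, C4-C1 with a bond order of 1.49 and N7-N5 with a bond order of 2.12. N2-C4 has covered 37% of the way to its product bond order, and N7-C1 has covered 30% of the way to its product bond order. The two forming bonds have made 34% of their change in bond order on average. The pair has a synchronicity of 0.90 at the transition state. The blind forecast that the transition state would be central does not hold: this is an early transition state.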